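Note to self: this step is here to sort out what "the barrier" means. The alcohol `[OH:8][CH2:4]C(F)F` has C4 carrying the hydroxyl oxygen O8 and two hydrogens, with a difluoromethyl group as its neighbour. The aldehyde `[O:6]=[CH:1]c1cc(F)cc(F)c1` has C1 as its carbonyl carbon, double-bonded to O6 and attached to a benzene ring with two fluorines, each meta to the carbonyl group. The full step as drawn: `FC(F)[CH2:4][OH:8].Fc1cc(F)cc([CH:1]=[O:6])c1>>FC(F)[CH:4]=[O:8].Fc1cc(F)cc([CH2:1][OH:6])c1`.

Reading across, H4 leaves C4 and ends up on C1, and H8 leaves O8 and ends up on O6. Two bonds form, H4-C1 and H8-O6, and two break, H4-C4 and O8-H8. C4-O8 rises to a double bond and C1-O6 drops to a single bond. What comes out is `O=CC(F)F` and `OCc1cc(F)cc(F)c1`. As drawn, from left to right, this step is an uncatalysed transfer of two hydrogens from an alcohol to a carbonyl group.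

How high is the saddle point of this step? From which starting point is that height counted? How much of the number stays when the energy method changes?

For these notes, the setting, unless another is named: electronic energy, ωB97M-V/def2-TZVP//B3LYP-D3(BJ)/def2-SVP, the gas phase, with a barrier measured from the separated molecules. This saddle point carries a 33.9 kcal/mol barrier above the separated molecules, in electronic energy at ωB97M-V/def2-TZVP//B3LYP-D3(BJ)/def2-SVP in the gas phase.

Now the starting point of the count. The two partners also meet in a complex, the minimum at the reactant end of the path, and that minimum is a zero of its own. The same saddle point carries a 39.3 kcal/mol barrier above the complex of the two partners, in electronic energy at ωB97M-V/def2-TZVP//B3LYP-D3(BJ)/def2-SVP in the gas phase. How far apart do the two zeros lie? Counted from the complex of the two partners the barrier in electronic energy at B3LYP-D3(BJ)/def2-SVP in the gas phase is 10.1 kcal/mol higher than counted from the separated molecules. One caution: in a basis of this size each partner borrows the other's basis functions once the two are close, which lowers the complex and the transition state by a few kcal/mol against the separated molecules (basis-set superposition).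

Now the level of theory. The geometries stay fixed here, and only the energy evaluation on top of them changes. One set of structures, the saddle point and the minima on both sides as optimised at B3LYP-D3(BJ)/def2-SVP, gives a barrier in electronic energy above the separated molecules in the gas phase of 25.3 kcal/mol at B3LYP-D3(BJ)/def2-SVP, 33.2 kcal/mol at M06-2X/def2-TZVP, 32.8 kcal/mol at ωB97X-D/def2-TZVP and 33.9 kcal/mol at ωB97M-V/def2-TZVP. Two of those shifts go down here on their own. In electronic energy in the gas phase, the change from B3LYP-D3(BJ)/def2-SVP to M06-2X/def2-TZVP//B3LYP-D3(BJ)/def2-SVP raises the barrier, counted from the separated molecules, by 7.9 kcal/mol. Next to it, in electronic energy in the gas phase, the change from B3LYP-D3(BJ)/def2-SVP to ωB97X-D/def2-TZVP//B3LYP-D3(BJ)/def2-SVP raises the barrier, counted from the separated molecules, by 7.5 kcal/mol.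

Last, where the step leads. The path closes with a 10.8 kcal/mol reaction energy between the minima at the two ends of the path, in electronic energy at B3LYP-D3(BJ)/def2-SVP in the gas phase. The same minima show a 9.1 kcal/mol reaction energy between the minima at the two ends of the path, in electronic energy at ωB97M-V/def2-TZVP//B3LYP-D3(BJ)/def2-SVP in the gas phase.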